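`COC(OC)[C@@H:7]1[CH:9]=[C:4](OC)[C:5]1=O`

The bonds at stake are C5-C7, C5-C4, C9-C7 and C4-C9, with labels as drawn here: `COC(OC)[C@@H:7]1[CH:9]=[C:4](OC)[C:5]1=O>>COC(OC)/[CH:7]=[CH:9]\[C:4](OC)=[C:5]=O`. As drawn, from left to right, this step is an electrocyclic ring opening of a cyclobutenone to a vinylketene.

Left side of the arrow: all four of C4, C5, C7 and C9 are carbons, and they make up a four-membered ring. C5 is the carbonyl carbon, doubly bonded to its oxygen and singly bonded to C4 and C7. C4 bears a methoxy group and is doubly bonded to C9. C9 bears one hydrogen. C7 is the saturated ring atom: it bears one hydrogen and a dimethoxymethyl group, which is a carbon with two methoxy groups and one hydrogen of its own. C7 is also a stereocentre, drawn with a defined configuration.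

Now the changes. C5-C7 breaks, and the ring opens at that bond. No pair of atoms that starts out unbonded ends up bonded, and this one break is the only connection lost. The remaining three changes are changes of bond order. C5-C4 rises to a double bond. C9-C7 rises to a double bond. C4-C9 drops to a single bond.

The product is an open chain with no ring. New in it is the ketene unit, in which C5 bears double bonds to C4 and to its oxygen, and the alkene C9-C7, drawn with C4 and the dimethoxymethyl group cis across it. C4 now bears the methoxy group, C5 and C9, and C7 has stopped being a stereocentre. The methoxy group on C4 and the dimethoxymethyl group on C7 stay on the atoms that carried them in the reactant, and neither has a bond on the list of changes.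

Both barriers count from the reactant at its lowest located minimum, at B3LYP-D3(BJ)/def2-SVP, with geometries and harmonic frequencies of that level, as an ideal gas at 298.15 K and 1 atm; in this class one molecule passes through the saddle point. From electronic to Gibbs free energy a barrier adds three changes: zero-point energy, thermal enthalpy, and entropy times minus the temperature. This reaction's barrier: 32.4 kcal/mol in electronic energy, 30.0 kcal/mol in free energy; the correction is -2.4 kcal/mol. One molecule keeps its translation and nearly all its rotation: the entropy term alone comes to -0.6 kcal/mol. Over 606 counted reactions of the class: a median of -1.8 kcal/mol, -2.4 kcal/mol to -1.3 kcal/mol for four in five; here it lies at the lower end of that range. A margin of 0.6 kcal/mol around the electronic barrier less 1.8 kcal/mol took in at least four in five of these reactions: keep it for a further reaction. What the median correction gives here, 30.6 kcal/mol, misses the computed 30.0 kcal/mol by 0.6 kcal/mol: inside the margin.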